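Which bonds have to be made and broken in `CCCc1cc(C)[c:3]([N:8]=[N+:4]=[N-:6])[n:2]c1>>CCCc1cc(C)[c:3]2[n:2](c1)[n:6][n:4][n:8]2`? N2-N6 is the one bond that forms, and the drawing marks no bond as broken. N6 is the end nitrogen of the azide group, which is attached through N8 to C3. N2 is the ring nitrogen next to C3, so closing N2-N6 makes a five-membered ring of C3, N2, N6, N4 and N8, fused to the six-membered ring. The propyl and methyl groups stay where they are, on carbons of that six-membered ring, and take no part in the bond changes as drawn.

As drawn, from left to right, this step is an azide-tetrazole ring closure.

At which level was the saddle point of this step found? It and the minima on both sides were optimised at B3LYP-D3(BJ)/def2-SVP, in the gas phase. Each other level named below is a single point on those geometries. Two questions stay open: how far does the barrier shift from level to level, and what reaction energy does each level give?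

The setting, unless another is named: electronic energy, B3LYP-D3(BJ)/def2-SVP, the gas phase, with a barrier measured from the reactant at its lowest located minimum.

What does the dispersion term alone do at the level of the geometries? At B3LYP-D3(BJ)/def2-SVP, in electronic energy, the D3(BJ) dispersion term moves the barrier, counted from the reactant at its lowest located minimum, by 0.6 kcal/mol: the two values count as about the same.

What does a single point at another level do to the barrier? Take the levels one functional after another. In electronic energy in the gas phase, the change from B3LYP-D3(BJ)/def2-SVP to PBE0-D3(BJ)/def2-TZVP//B3LYP-D3(BJ)/def2-SVP moves the barrier, counted from the reactant at its lowest located minimum, by 0.5 kcal/mol: the two values count as about the same. The next level keeps the basis set of that one and brings another functional. In electronic energy in the gas phase, the change from B3LYP-D3(BJ)/def2-SVP to ωB97M-V/def2-TZVP//B3LYP-D3(BJ)/def2-SVP moves the barrier, counted from the reactant at its lowest located minimum, by 0.4 kcal/mol: the two values count as about the same. The remaining level has a basis set of its own. In electronic energy in the gas phase, the change from B3LYP-D3(BJ)/def2-SVP to ωB97X-D/6-311+G(d,p)//B3LYP-D3(BJ)/def2-SVP moves the barrier, counted from the reactant at its lowest located minimum, by 0.4 kcal/mol: the two values count as about the same.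

How high is the barrier itself at each level? Taking the levels in that order, beginning with the level of the geometries, the barrier in electronic energy above the reactant at its lowest located minimum in the gas phase, always with the saddle point and the minima on both sides as optimised at B3LYP-D3(BJ)/def2-SVP, comes to 19.6 kcal/mol at B3LYP-D3(BJ)/def2-SVP, 20.2 kcal/mol at B3LYP/def2-SVP, 19.1 kcal/mol at PBE0-D3(BJ)/def2-TZVP, 19.2 kcal/mol at ωB97M-V/def2-TZVP and 20.0 kcal/mol at ωB97X-D/6-311+G(d,p).

What reaction energy lies between the open azide `CCCc1cnc(N=[N+]=[N-])c(C)c1` and the closed ring `CCCc1cc(C)c2nnnn2c1`? The calculation has the step at a reaction energy of -0.4 kcal/mol at B3LYP-D3(BJ)/def2-SVP in the gas phase, in electronic energy, between the reactant and the product, each at its lowest located minimum. Beside it stands a reaction energy of 0.2 kcal/mol at B3LYP/def2-SVP//B3LYP-D3(BJ)/def2-SVP in the gas phase, in electronic energy, between the reactant and the product, each at its lowest located minimum. The next entry is a reaction energy of -6.4 kcal/mol at PBE0-D3(BJ)/def2-TZVP//B3LYP-D3(BJ)/def2-SVP in the gas phase, in electronic energy, between the reactant and the product, each at its lowest located minimum. After that comes a reaction energy of -6.6 kcal/mol at ωB97M-V/def2-TZVP//B3LYP-D3(BJ)/def2-SVP in the gas phase, in electronic energy, between the reactant and the product, each at its lowest located minimum. The series ends with a reaction energy of -5.5 kcal/mol at ωB97X-D/6-311+G(d,p)//B3LYP-D3(BJ)/def2-SVP in the gas phase, in electronic energy, between the reactant and the product, each at its lowest located minimum.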